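Two new bonds have to be made in `CC[N:1]=[N+:6]=[N-:7].C1COC([C:9]#[CH:5])O1>>CC[n:1]1[n:6][n:7][c:9](C2OCCO2)[cH:5]1`: N1-C5 and N7-C9. No bond is broken outright as drawn: N1, N6 and N7 stay linked in a chain, and C5 stays joined to C9. On the left, `CC[N:1]=[N+:6]=[N-:7]` is an azide: N1 carries the ethyl group, N6 in the middle of the chain bears a formal positive charge, and N7 at the end of the chain bears a formal negative charge. Its partner `[CH:5]#[C:9]C1OCCO1` is a terminal alkyne: the triple bond C5-C9 ends in a hydrogen on C5, and C9 carries a five-membered ring with two oxygen atoms. On the right, `CC[n:1]1[cH:5][c:9](C2OCCO2)[n:7][n:6]1` holds a new ring of five atoms, running N1, N6, N7, C9, C5 and back to N1. In that ring N1 keeps the ethyl group, C9 keeps the ring with the two oxygen atoms, and C5 keeps its hydrogen. The two ends of the azide chain are the atoms that meet the alkyne: N1 goes to C5 and N7 goes to C9, while N6 gains no new partner.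

The step drawn here, read from left to right, is a 1,3-dipolar cycloaddition of an azide to an alkyne.

Two conventions apply from here on. Unless the sentence names something else, read every energy as electronic energy at B3LYP-D3(BJ)/def2-SVP in the gas phase and every barrier as measured from the complex of the two partners. Likewise, by bond order is meant the Wiberg bond order in the IAO basis, by charge the IAO charge.

The atoms to watch along the path are N1, C5, N7 and C9: the point at 3% of the stretch of the path in which the bonds change has an electronic energy at B3LYP-D3(BJ)/def2-SVP in the gas phase of 14.2 kcal/mol above the complex of the two partners, with 2.45 Å for N1-C5 (bond order 0.08), 2.51 Å for N7-C9 (0.07). How high is the barrier that the two partners have to pass? The calculation finds a barrier of 19.7 kcal/mol in electronic energy above the complex of the two partners at B3LYP-D3(BJ)/def2-SVP in the gas phase. Beside it stands a barrier of 22.6 kcal/mol in electronic energy above the complex of the two partners at ωB97M-V/def2-TZVP//B3LYP-D3(BJ)/def2-SVP in the gas phase.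

Where on the path does the transition state lie? Early or late is judged here by the bond orders: on average the two forming bonds have come 21% of their way at the transition state (early under 40%, late over 60%), which makes it early; the place on the way, in per cent of the stretch, is a second measure. On that second measure, 30% of the stretch of the path in which the bonds change lies before the transition state.

Do N1-C5 and N7-C9 change together or one after the other? Along the path N1-C5 and N7-C9 change together. At the transition state, N1-C5 and N7-C9 are about equally far along. N1-C5 is half changed at 55% of the stretch of the path in which the bonds change, and N7-C9 is half changed at 55% of that stretch. Along the path the bonds change in one stage.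

Attention returns to N1, C5, N7 and C9: the point at 97% of the stretch of the path in which the bonds change has an electronic energy at B3LYP-D3(BJ)/def2-SVP in the gas phase of 51.7 kcal/mol below the complex of the two partners, with 1.45 Å for N1-C5 (bond order 1.19), 1.42 Å for N7-C9 (1.24). From the point at 97% of that stretch the energy has 19.8 kcal/mol yet to fall to the minimum at the product end of the path. The calculation gives a reaction energy of -71.5 kcal/mol in electronic energy between the minima at the two ends of the path at B3LYP-D3(BJ)/def2-SVP in the gas phase.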